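Reading the groups off `c1cc([C:1]#[CH:6])co1.C[S:7][OH:4]>>C[S@@:7]([C:1](c1ccoc1)=[CH2:6])=[O:4]`: the alkyne carbon C1 carries the furan ring, joined through a ring carbon that is not next to the ring oxygen, and the terminal alkyne carbon C6 carries one hydrogen; in the other molecule, methanesulfenic acid, S7 carries a methyl group and O4, and O4 carries H4. As drawn, from left to right, this step is a syn addition of a sulfenic acid to an alkyne over five centres, giving the vinyl sulfoxide. C1-S7 forms, joining sulfur to the alkyne carbon that bears the ring, and C6-H4 forms, placing the acid's hydrogen on the terminal carbon. O4-H4 breaks. The link between sulfur and oxygen is drawn single in the acid and double in the product, and the link between C1 and C6 is drawn triple in the alkyne and double in the product. New in the product are a methylene end at C6, holding H4 and its original hydrogen, and a sulfinyl group on C1, next to the furan ring; S7 now bears the methyl group, O4 and C1, and is drawn as a stereocentre. Geometries from B3LYP-D3(BJ)/def2-SVP; on them electronic energies in the gas phase, barriers from the separated molecules. 6.5 kcal/mol at B3LYP-D3(BJ)/def2-SVP, 8.0 kcal/mol at B3LYP-D3(BJ)/def2-TZVP: this step's barrier moves by +1.5 kcal/mol between the two. The moves of 338 steps computed alike in its class have the median +1.7 kcal/mol; eight of ten moves range from +1.2 kcal/mol to +2.8 kcal/mol: this step lies inside that span. Take what B3LYP-D3(BJ)/def2-SVP gives for the barrier of a next step computed alike, add the class's median, and the result estimates the B3LYP-D3(BJ)/def2-TZVP barrier within an allowance of 1.1 kcal/mol: among the steps counted the allowance covered eight of ten or more. By themselves this step's two barriers differ by 1.5 kcal/mol; once the median is added the distance is 0.2 kcal/mol (the sum: 8.2 kcal/mol): within the allowance. This step is itself among the 338 steps counted.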